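Let us begin with what the forecaster could see. It had the structures and the bonds that change, and it had no energy and no distance from the calculation. So we put the step on the board as it saw it: `O=C1[C:7]([C@H]2[C@@]3(O1)[C@@H](C)CC[C@H]3C(CCC2)=C)=[CH2:5].C[N:6](C)[CH2:3]>>[CH2:5]([C:7]1C(=O)O[C@]23[C@@H](CC[C@@H]3C)C(CCC[C@H]21)=C)[CH2:3][N:6](C)C`. The step is an attack of a carbon radical at the methylene carbon of an alkene that bears a carbonyl group.

We read the drawing together. In the substrate, C7 and C5 form the double bond, and C7 belongs to a five-membered lactone ring, right beside the carbonyl carbon. In the radical, C3 bears N6, and N6 carries two methyl groups. C5-C3 forms, and C7-C5 turns into a single bond. The unpaired electron sits on C3 in the radical; in the product it sits on C7.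

Now we follow the forecaster's thinking. The forecaster reasoned that the nitrogen lone pair should make the radical strongly nucleophilic. It expected the acrylate-type alkene to be electron-poor, with a low acceptor orbital that should pair well with the radical. It also expected easy attack at the unsubstituted C5. The forecaster thought the new radical at C7 would be tertiary and delocalised into the carbonyl. It concluded that the step should be strongly exothermic, and that this pointed to an early transition state. Such a transition state should keep C5-C3 long. The forecaster pictured the transition state near or slightly below the energy of the separated partners, and it expected the mutual attraction of the partners to set the barrier.

We leave those thoughts on the left of the board and turn to the calculation. Energies come next, and the zero is the two partners' complex, with gas-phase electronic energy. Both energies and geometries were taken from OrbMol v2 (a neural network potential).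

For the overall step we have a reaction energy of -20.0 kcal/mol, from one end of the path to the other. And how high is the climb? The calculation yields a barrier of 3.9 kcal/mol. The blind guess of 5.0 kcal/mol for the barrier lies 1.1 kcal/mol over the calculated value. A single arrangement and conformer of the partners was followed, and a lower one may exist.

Now for the geometry, one pair of atoms at a time. Around the alkene, the calculation puts a C7-C5 distance of 1.32 Å at the path's reactant end, a C7-C5 distance of 1.35 Å at the transition state and a C7-C5 distance of 1.47 Å in the path's last minimum. On the radical's side, we write down an N6-C3 distance of 1.37 Å at the path's reactant end, an N6-C3 distance of 1.36 Å at the saddle and an N6-C3 distance of 1.44 Å at the path's product end. One distance remains, and we note C5-C3 measuring 1.56 Å at the product end of the path and then a C5-C3 distance of 2.39 Å at the saddle. The forecast of 2.40 Å for C5-C3 is 0.01 Å longer than the calculated value. The potential aims to copy ωB97M-V in def2-TZVPD.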